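Here is what the forecaster saw, and you can see it too: `C/[CH:4]=[C:7](C)\[C:6](N)=[C:9](/N)O>>C[CH:4]1[C:9](N)(O)[C:6](N)=[C:7]1C`. The forecaster thought of a thermal electrocyclic closure of a conjugated diene, with its two ends turning until they meet.

Read the drawing with me. C4 carries a methyl group, C7 a methyl group, C6 an amino group, and C9 an amino and a hydroxyl group. C9-C4 forms, C9-C6 drops to a single bond, C6-C7 rises to a double bond and C7-C4 drops to a single bond, so a four-membered ring closes.

What should such a closure cost? The forecaster reasoned that the price would lie in twisting the ends out of conjugation, in giving up the stabilisation of the diene and in building the small ring. The forecaster argued that the heteroatoms would make the C6 to C9 end rich in electrons, with the methyl-bearing end only mildly donating. That contrast should make the contact between C4 and C9 partly polar. From this the forecaster expected a barrier below that of the unsubstituted diene.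

And where on the path should the summit lie? The forecaster reasoned that the saturated C9 with its two heteroatoms and the amino group on the remaining double bond would pay back part of the lost conjugation. Still, the forecaster reasoned that the four-membered ring would keep the closure near thermoneutral or mildly uphill. From that near balance the forecaster inferred a transition state midway along the path. The forecaster pictured a long forming bond at that point, with the ends only beginning to pyramidalize.

Now you can turn to the calculation. Energies are given in electronic energy at ωB97M-V/def2-TZVP//B3LYP-D3(BJ)/def2-SVP in the gas phase, unless something else is named, and a barrier is counted from the minimum at the reactant end of the path. The located structure has a single imaginary frequency of 384i cm-1, and the path runs in one stage.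

How high is the climb? With the saddle point and the minima on both sides kept as optimised at B3LYP-D3(BJ)/def2-SVP, the barrier in electronic energy above the minimum at the reactant end of the path in the gas phase comes to 44.8 kcal/mol at B3LYP-D3(BJ)/def2-SVP, 47.8 kcal/mol at M06-2X/def2-TZVP and 46.2 kcal/mol at ωB97M-V/def2-TZVP. The blind forecast of 37.0 kcal/mol for the barrier in electronic energy above the minimum at the reactant end of the path at ωB97M-V/def2-TZVP//B3LYP-D3(BJ)/def2-SVP in the gas phase was 9.2 kcal/mol too low.

How do the two ends of the path compare? The closure comes with a reaction energy in electronic energy between the minima at the two ends of the path at ωB97M-V/def2-TZVP//B3LYP-D3(BJ)/def2-SVP in the gas phase that comes to 8.7 kcal/mol.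

Now take the new bond. The optimised geometry has a C9-C4 distance of 2.27 Å at the transition state; the forecast of 2.15 Å for C9-C4 was 0.12 Å too short, which counts as a hit. Once closed, the ring shows a C9-C4 distance of 1.60 Å at the product end of the path.

You need one definition next: by bond order is meant the Wiberg bond order in the IAO basis, by charge the IAO charge, at B3LYP-D3(BJ)/def2-SVP. With that in hand, ask how far the bonds have come. The new bond shows a bond order of 0.42 for C9-C4 at the transition state, and C9-C4 stands at 43% of its change in bond order. Along the chain the calculation has a bond order of 1.16 for C9-C6, a bond order of 1.49 for C6-C7 and a bond order of 1.29 for C7-C4. The blind forecast that the transition state would be central holds: the saddle point is central.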